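Which bonds change in the two reactions drawn below, and how does the calculation place the one against the other?

The first reaction is `O[C:5](O)=[O:13].N=[C:1](N)[NH2:7]>>[H]/N=[C:1](/N)[O:13][C:5](O)(O)[NH2:7]`. In carbonic acid, `O[C:5](O)=[O:13]`, C5 is the central carbon: it bears two hydroxyl groups and a double bond to O13, the carbonyl oxygen. In guanidine, `N=[C:1](N)[NH2:7]`, C1 is likewise the central carbon: it bears one nitrogen joined by a double bond and two amino groups, and N7 is the nitrogen of one of these amino groups.

The second reaction is `[H]/[N:4]=[C:3](C)/[C:11](N)=[CH:10]\C.[CH4:12]>>C/[C:3]([NH2:4])=[C:11](\N)[CH:10](C)[CH3:12]`. In the unsaturated partner, `[H]/[N:4]=[C:3](C)/[C:11](N)=[CH:10]\C`, N4 is a nitrogen that carries one hydrogen and a double bond to C3. C3 bears a methyl group and links to C11. C11 carries an amino group and a double bond to C10, and C10 carries one hydrogen and a methyl group. The atoms N4, C3, C11 and C10 thus form a chain of double, single and double bonds, with nitrogen at one end. Methane, `[CH4:12]`, supplies the remaining named atoms: C12 is its carbon and H12 is one of its four hydrogens.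

Carbonic acid and guanidine exchange groups around their central carbons. C5-N7 forms and O13-C1 forms, while C1-N7 breaks. C5-O13 drops to a single bond. The nitrogen N7 starts on C1 and ends on C5, and it keeps both its hydrogens throughout. The oxygen O13 starts on C5 and ends bridging C5 and C1. At the transition state the reacting atoms C5, N7, C1 and O13 form a ring of four atoms.

The product, `[H]/N=[C:1](/N)[O:13][C:5](O)(O)[NH2:7]`, holds a link that neither starting compound has: a carbon-oxygen-carbon bridge through O13. C5 now has four single bonds, to three oxygens and one nitrogen, and its carbonyl group is gone. C1 keeps the nitrogen joined by a double bond and the other amino group, and in place of N7 it carries O13.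

Methane is taken apart in the other reaction: it gives H12 to N4 and its methyl group, with C12 at the centre, to C10. In terms of bonds, C10-C12 forms, N4-H12 forms and C12-H12 breaks. Along the chain, C3-N4 drops to a single bond, C10-C11 drops to a single bond and C11-C3 rises to a double bond. At the transition state the reacting atoms N4, C3, C11, C10, C12 and H12 form a ring of six atoms.

The product, `C/[C:3]([NH2:4])=[C:11](\N)[CH:10](C)[CH3:12]`, has a new carbon-carbon bond at C10, which now carries two methyl groups and its one hydrogen. N4 has become an amino nitrogen with two hydrogens, the former H12 among them. C3 keeps its methyl group and C11 keeps its amino group, and the double bond now lies between these two carbons, with an amino group on each.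

Side by side, the drawings show common ground. In each reaction a double bond from carbon to a heteroatom on the left is a single bond on the right: to oxygen in carbonic acid, to nitrogen in the unsaturated partner. Each product has one double bond where the starting compounds had two, and each product counts eight atoms other than hydrogen. Much else separates the two reactions. The product of the first reaction contains two carbons, three nitrogens and three oxygens, and that of the second contains six carbons and two nitrogens. The new bonds of the first reaction both join carbon to a heteroatom, while those of the second join carbon to carbon and nitrogen to hydrogen. The rings at the two transition states have different sizes, and the second reaction shifts a double bond along a chain.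

Looking at the atoms at the changing bonds, one or more of the bonds that form or break in the second reaction end at a hydrogen atom, in the first reaction none does; both start from two molecules and end as one; the two are paired because their electronic barriers lie within 5.0 kcal/mol, their heavy atoms within three, they share no molecule and are not of one class.

The level is ωB97M-V/def2-TZVP on geometries from B3LYP-D3(BJ)/def2-SVP in the gas phase throughout; each barrier is counted from the separated molecules. Zero-point and thermal terms come from a frequency calculation at B3LYP-D3(BJ)/def2-SVP, at 298.15 K.

The first reaction's barrier in kcal/mol: electronic energy 56.3; with zero-point energy 55.8; enthalpy 55.3; free energy (harmonic, 1 atm) 68.1; free energy (low modes after Grimme, 1 M) 66.3.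

From electronic energy to free energy, the second reaction's barrier in kcal/mol reads 58.1 (electronic energy), 56.6 (zero-point energy added), 55.7 (enthalpy), 66.2 (free energy, harmonic, 1 atm), 64.1 (free energy, low modes after Grimme, 1 M).

From 1 atm to 1 M both free-energy barriers fall by 1.9 kcal/mol at 298.15 K (RT ln 24.46): in each reaction two molecules become one saddle point. Apart from the standard state, the last step moves the first reaction's barrier by +0.1 and the second's by -0.2 kcal/mol: the low modes' treatment after Grimme.

The second reaction's barrier is the higher by 1.8 kcal/mol in electronic energy and the lower by 2.2 kcal/mol in free energy (low modes after Grimme, 1 M): the two have changed places. Zero-point energy gives +1.0, the step to enthalpy +0.4, the step to free energy +2.3 and the last step +0.3 kcal/mol to the first reaction's barrier less the second's; a plus raises the first reaction's barrier against the second's. The largest of the four parts is that of the step to free energy; among pairs of this kind (a hydrogen at the changing bonds in one reaction alone; both from two molecules to one) chosen as this one is, computed alike, in which one step leads at all, it is that step in 42 of every 100. From enthalpy to free energy (harmonic, 1 atm) the first reaction's barrier shifts by +12.8 and the second reaction's by +10.5 kcal/mol; 2.3 kcal/mol lies between the two steps, and the higher one is the first reaction's. Of the first reaction's step of +12.8 kcal/mol from enthalpy to free energy (harmonic, 1 atm), translation gives +10.8, rotation +5.4, the vibrations -3.4 kcal/mol. The second reaction: translation +10.1, rotation +2.7, vibrations -2.3 kcal/mol: together the step of +10.5 kcal/mol from enthalpy to free energy (harmonic, 1 atm). The gap between the two steps comes from the motion of whole molecules (translation and rotation), 3.4 kcal/mol; 1.1 kcal/mol of it is taken back by the vibrations; the larger of the two differences comes from the motion of whole molecules in 82 of 100 pairs of this kind in which this step leads. As in 67 of 100 pairs of this kind, the reaction with a hydrogen among the atoms whose bonds form or break has the lower zero-point step; this share is counted over all pairs of the kind, and asks only which zero-point step is the lower.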